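`C=C/[CH:2]=[N+:6](/C)[CH2-:1].CC[C:5]#[CH:9]`

If the ethyl group on C5 is replaced by a hydroxymethyl group, what happens to this ring closure?

Start with the ring of five atoms in which the bonds change: C1, N6, C2, C9 and C5. Here is the ethyl reaction as drawn: `C=C/[CH:2]=[N+:6](/C)[CH2-:1].CC[C:5]#[CH:9]>>C=C[C@H:2]1[N:6](C)[CH2:1][C:5](CC)=[CH:9]1`. One partner, `C=C/[CH:2]=[N+:6](\[CH2-:1])C`, is the same in both reactions. It offers the chain C1, N6, C2, with a negative formal charge on C1 and a positive one on N6. The other partner is the alkyne, and in the hydroxymethyl reaction it is `OC[C:5]#[CH:9]`. Two bonds form, C2-C9 and C1-C5, and the ring closes. C2-N6 drops to a single bond, and C9-C5, drawn triple in the alkyne, is drawn double in the product.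

Now place the change. The varied group sits on C5, an atom that gains a bond, and C1-C5 is one of the two new bonds. C9, at the other end of the alkyne, carries a hydrogen in both reactions. So two things are open. What does the swap do to the barrier? And what does each transition state look like, beginning at the bond that closes on C5?

Take the barrier. What follows is electronic energy at ωB97M-V/def2-TZVP on geometries from B3LYP-D3(BJ)/def2-SVP in the gas phase wherever nothing else is named, with each barrier counted from the separated molecules. For this pair, from the hydroxymethyl member to the ethyl member the barrier in electronic energy above the separated molecules at ωB97M-V/def2-TZVP//B3LYP-D3(BJ)/def2-SVP in the gas phase goes up by 3.1 kcal/mol, from -0.3 kcal/mol to 2.8 kcal/mol.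

Turn to the transition states, and note that the bond orders are of Wiberg's kind, in the IAO basis, at B3LYP-D3(BJ)/def2-SVP. In the calculation, the transition state is early in both members. How does C1-C5 stand beside C2-C9? At the transition state of the hydroxymethyl member, C1-C5 and C2-C9 are about equally far along. And with both members set side by side, the two members are about the same in the mean share of their change in bond order that the two forming bonds have made, the share of its change in bond order that C2-C9 has made, the share of its change in bond order that C1-C5 has made and the synchronicity, all at the transition state.

Where does the step end? Both reactions arrive at a closed ring, in the ethyl case `C=C[C@@H]1C=C(CC)CN1C`, and the reaction energy in electronic energy between the separate, relaxed molecules of the two sides at ωB97M-V/def2-TZVP//B3LYP-D3(BJ)/def2-SVP in the gas phase for the hydroxymethyl member, -83.8 kcal/mol, is lower than that for the ethyl member, -81.7 kcal/mol.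

One comparison of barriers remains, at the level of the geometries themselves, where the barrier in electronic energy above the separated molecules at B3LYP-D3(BJ)/def2-SVP in the gas phase for the hydroxymethyl member, -2.0 kcal/mol, is lower than that for the ethyl member, 0.9 kcal/mol.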